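`C/[N:4]=[C:1](\[O:6]C)[C:8](C)=[C:2]=[O:7]`

How does the methoxy group get from C1 over to C2 in this molecule, and how high is the climb?

Start with what sits on the reacting atoms, because the drawing already tells you a lot. C1 carries the methoxy oxygen O6 and a double bond to N4, and N4 carries a methyl group. C1 is joined by a single bond to C8, which bears a second methyl group. C8 is doubly bonded to C2, and C2 is doubly bonded to O7, so C2 has two double bonds and no other substituent. The whole reactant is `C/[N:4]=[C:1](\[O:6]C)[C:8](C)=[C:2]=[O:7]`.

Now look at the other side of the arrow, `C[N:4]=[C:1]=[C:8](C)[C:2](=[O:7])[O:6]C`. O6 has moved to C2, and its own methyl group has come along with it. The methyl groups on N4 and C8 have stayed where they were. C1 now stands between N4 and C8 with a double bond to each, and C2 has a double bond to O7 and single bonds to O6 and C8.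

The step drawn here, read from left to right, is a 1,3-shift that turns an imidoylketene into an oxoketenimine.

Reading the two drawings against each other, you can list the changes. O6-C2 forms and O6-C1 breaks. C1-C8 rises to a double bond, and C8-C2 drops to a single bond.

Now reason forward, as a forecaster would with only these structures in hand. The forecaster reasoned that the new bond to O6 would have to be made to a carbon already doubly bonded twice. It thought that donation from the methoxy oxygen into the imine would strengthen the O6-C1 bond. The forecaster judged that these two costs would fix the height of the barrier. The forecaster reasoned that C2 would be strongly electrophilic, and it expected the attack by O6 and the loosening of O6-C1 to advance in concert. It pictured a bridged arrangement at the transition state, with O6 roughly equidistant from C1 and C2. The forecaster argued that a conjugated ester would make the step modestly exothermic, and it expected a central transition state. It expected one transition state, no intermediate and one continuous stage.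

That leaves four things to look at: the height of the barrier, the place of the transition state, the sequence of the two bonds and the shape of the path. First we need a convention for the numbers. Barriers are counted from the minimum at the reactant end of the path; unless something else is named they are given in electronic energy, in the gas phase, at B3LYP-D3(BJ)/def2-SVP. Bond orders are Wiberg bond orders in the IAO basis and charges are IAO charges.

Keep your eye on O6, which has one distance to C2 and one to C1. 2% into the stretch of the path in which the bonds change, the electronic energy at B3LYP-D3(BJ)/def2-SVP in the gas phase stands at 6.6 kcal/mol above the minimum at the reactant end of the path; O6-C2 is 2.24 Å long (bond order 0.08), O6-C1 is 1.41 Å long (0.91).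

Next, find the top of the climb. The calculation gives a 19.4 kcal/mol barrier in electronic energy above the minimum at the reactant end of the path at B3LYP-D3(BJ)/def2-SVP in the gas phase. A second calculation puts it at a 22.1 kcal/mol barrier in electronic energy above the minimum at the reactant end of the path at ωB97M-V/def2-TZVP//B3LYP-D3(BJ)/def2-SVP in the gas phase. For the height, the blind forecast of 30.0 kcal/mol for the barrier in electronic energy above the minimum at the reactant end of the path at B3LYP-D3(BJ)/def2-SVP in the gas phase was 10.6 kcal/mol too high.

Where does the saddle point lie? The transition state lies at 36% of the stretch of the path in which the bonds change. The blind forecast that the transition state would be central holds: judged by how far the bond changes have come, the transition state is central.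

What of the sequence along the path? O6-C2 reaches half of its change at 35% of the stretch of the path in which the bonds change. O6-C1 reaches half of its change at 37% of that stretch. The blind forecast that the two bonds would change together along the path is left without a verdict here.

And the shape of the path? The forecast that the path would run in one stage holds: the path runs in one stage.

Past the saddle point, O6 is again the atom to watch. 100% into the stretch of the path in which the bonds change, the electronic energy at B3LYP-D3(BJ)/def2-SVP in the gas phase stands at 0.6 kcal/mol below the minimum at the reactant end of the path; O6-C2 is 1.39 Å long (bond order 0.96), O6-C1 is 2.44 Å long (0.02). The point at 100% of that stretch is not the path's end: its energy stands 12.0 kcal/mol above the minimum at the product end of the path. The step as a whole comes to a -12.6 kcal/mol reaction energy in electronic energy between the minima at the two ends of the path at B3LYP-D3(BJ)/def2-SVP in the gas phase.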